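`CC(C)(C)[N+:9](=[CH2:1])[O-:2].FC(F)(F)[C:3]#[CH:5]`

Five atoms make up the ring in which the bonds change at the saddle point: C1, N9 and O2 of one reactant, C3 and C5 of the other. The first reactant is `CC(C)(C)[N+:9](=[CH2:1])[O-:2]`, in which N9 bears a tert-butyl group and a formal positive charge, O2 a formal negative charge, and C1 is a methylene end. The second is `FC(F)(F)[C:3]#[CH:5]`, an alkyne with the trifluoromethyl group on C3 and a hydrogen on C5. In going to `CC(C)(C)[N:9]1[CH2:1][CH:5]=[C:3](C(F)(F)F)[O:2]1`, C1-C5 forms and O2-C3 forms. C1-N9 drops to a single bond, and the triple bond C5-C3 is drawn as a double bond in the product. The formal charges on N9 and O2 are gone in the product as drawn, and the trifluoromethyl group ends up on the carbon atom next to the ring oxygen.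

The case is of interest here for one matter only. The saddle point and the minima on both sides were optimised at B3LYP-D3(BJ)/def2-SVP, and the other two levels are single points on those geometries. How does the barrier of this step differ when the level is changed? And how high is it at each of the three?

A convention for the energies is needed at this point: the level is B3LYP-D3(BJ)/def2-SVP in the gas phase and the energies are given in electronic energy, unless something else is named; a barrier is counted from the separated molecules.

The shifts come before the barriers themselves. For the M06-2X single points, the result is that in electronic energy in the gas phase, the change from B3LYP-D3(BJ)/def2-SVP to M06-2X/6-31G(d)//B3LYP-D3(BJ)/def2-SVP raises the barrier, counted from the separated molecules, by 1.3 kcal/mol. For the remaining level, in electronic energy in the gas phase, the change from B3LYP-D3(BJ)/def2-SVP to ωB97X-D/6-311+G(d,p)//B3LYP-D3(BJ)/def2-SVP raises the barrier, counted from the separated molecules, by 5.7 kcal/mol.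

As for the barriers in the same order of levels, on the geometries optimised at B3LYP-D3(BJ)/def2-SVP, the saddle point's and those of the minima on both sides, the barrier in electronic energy above the separated molecules in the gas phase comes to 2.9 kcal/mol at B3LYP-D3(BJ)/def2-SVP, 4.2 kcal/mol at M06-2X/6-31G(d) and 8.6 kcal/mol at ωB97X-D/6-311+G(d,p).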